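`CC(C)[C:10]([CH-:1][N+:7]#[C:6]C)=[C:2](C)[CH3:8]`

Two bonds stand at the centre of the board, H8-C8 and H8-C6, and this is the step that holds them: `CC(C)[C:10]([CH-:1][N+:7]#[C:6]C)=[C:2](C)[CH3:8]>>CC(C)/[C:10](=[CH:1]/[N:7]=[CH:6]/C)[C:2](C)=[CH2:8]`. H8-C8 breaks and H8-C6 forms. H8 starts on the methyl carbon C8 and ends on C6, the carbon that carries the other methyl group and is triply bonded to N7 in the reactant as drawn.

Let us walk along the chain between those two carbons. C8 is joined to C2, C2 to C10 by the drawn double bond, C10 to C1, and C1 to N7. C1 and N7 carry the formal charges of the reactant, and the product as drawn has none. C8-C2 rises to a double bond, C2-C10 drops to a single bond, C10-C1 rises to a double bond, and N7-C6 drops from a triple to a double bond. The isopropyl group on C10 stays where it is, and so does the methyl group on C2.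

The step drawn here, read from left to right, is a [1,6] shift of hydrogen from a methyl group, cis to the dipole on the far carbon of the vinyl group, to the nitrile carbon of a C-vinyl nitrile ylide, giving a 2-azatriene.

The saddle point and the minima on both sides were optimised at B3LYP-D3(BJ)/def2-SVP. Every other level on our board is a single point on those structures. How high is the saddle point above the reactant? Where does the product lie against the reactant? And how far do these numbers differ from level to level?

Here the level is B3LYP-D3(BJ)/def2-SVP in the gas phase, energies are told in electronic energy and a barrier is measured from the reactant at its lowest located minimum, save where something else is named. The calculation gives a 10.2 kcal/mol barrier above the reactant at its lowest located minimum, in electronic energy at B3LYP-D3(BJ)/def2-SVP in the gas phase. For the step as a whole we write down a reaction energy of -23.9 kcal/mol between the reactant and the product, each at its lowest located minimum, in electronic energy at B3LYP-D3(BJ)/def2-SVP in the gas phase.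

Now we leave the structures untouched and take another basis set. What stands on the board for the saddle point here? We find a 10.2 kcal/mol barrier above the reactant at its lowest located minimum, in electronic energy at B3LYP-D3(BJ)/6-31G(d)//B3LYP-D3(BJ)/def2-SVP in the gas phase. Across the whole step this single point yields a reaction energy of -25.5 kcal/mol between the reactant and the product, each at its lowest located minimum, in electronic energy at B3LYP-D3(BJ)/6-31G(d)//B3LYP-D3(BJ)/def2-SVP in the gas phase. Set against B3LYP-D3(BJ)/def2-SVP, B3LYP-D3(BJ)/6-31G(d)//B3LYP-D3(BJ)/def2-SVP moves the barrier, counted from the reactant at its lowest located minimum, by 0.0 kcal/mol: the two values count as about the same; both barriers are in electronic energy in the gas phase.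

Then comes the next basis set. The atoms have stayed in place, and H8 still sits between C8 and C6 at the saddle point. Here the calculation arrives at an 11.4 kcal/mol barrier above the reactant at its lowest located minimum, in electronic energy at B3LYP-D3(BJ)/def2-TZVP//B3LYP-D3(BJ)/def2-SVP in the gas phase. From reactant to product we now have a reaction energy of -25.2 kcal/mol between the reactant and the product, each at its lowest located minimum, in electronic energy at B3LYP-D3(BJ)/def2-TZVP//B3LYP-D3(BJ)/def2-SVP in the gas phase. Set against B3LYP-D3(BJ)/def2-SVP, B3LYP-D3(BJ)/def2-TZVP//B3LYP-D3(BJ)/def2-SVP raises the barrier, counted from the reactant at its lowest located minimum, by 1.2 kcal/mol; both barriers are in electronic energy in the gas phase.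

We turn to a second functional and keep the basis set of the geometry. What do we write down for this level? For the saddle point there is an 11.4 kcal/mol barrier above the reactant at its lowest located minimum, in electronic energy at ωB97X-D/def2-SVP//B3LYP-D3(BJ)/def2-SVP in the gas phase. For the step as a whole there is a reaction energy of -26.0 kcal/mol between the reactant and the product, each at its lowest located minimum, in electronic energy at ωB97X-D/def2-SVP//B3LYP-D3(BJ)/def2-SVP in the gas phase. Set against B3LYP-D3(BJ)/def2-SVP, ωB97X-D/def2-SVP//B3LYP-D3(BJ)/def2-SVP raises the barrier, counted from the reactant at its lowest located minimum, by 1.2 kcal/mol; both barriers are in electronic energy in the gas phase.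

One entry remains on the board, again on the same structures. For the saddle point we get a 12.2 kcal/mol barrier above the reactant at its lowest located minimum, in electronic energy at ωB97X-D/6-311+G(d,p)//B3LYP-D3(BJ)/def2-SVP in the gas phase. Reactant and product stand apart by a reaction energy of -27.7 kcal/mol between the reactant and the product, each at its lowest located minimum, in electronic energy at ωB97X-D/6-311+G(d,p)//B3LYP-D3(BJ)/def2-SVP in the gas phase. Set against B3LYP-D3(BJ)/def2-SVP, ωB97X-D/6-311+G(d,p)//B3LYP-D3(BJ)/def2-SVP raises the barrier, counted from the reactant at its lowest located minimum, by 2.0 kcal/mol; both barriers are in electronic energy in the gas phase.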